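Groups at the reacting atoms first, as drawn in `c1cncc(C[S:3][O:1][CH2:5][C:6]#[CH:8])c1>>c1cncc(C[S@:3]([CH:8]=[C:6]=[CH2:5])=[O:1])c1`: S3 carries O1 and a methylene that links it to a pyridine ring, and O1 carries a propargyl chain through C5.

As drawn, from left to right, this step is a [2,3]-sigmatropic rearrangement of a propargylic sulfenate to an allenyl sulfoxide.

Now the reactant, atom by atom. S3 has two single bonds, one to O1 and one to that unlabelled methylene carbon. The methylene stays on S3 on both sides of the arrow, and the pyridine ring is drawn the same on both sides, with one ring carbon between the nitrogen and the carbon that bears the methylene. O1 has two single bonds, to S3 and to C5. C5 is a methylene carbon with two hydrogens, bonded to O1 and to C6. C6 has no hydrogen and is triply bonded to C8, the alkyne end, which has one hydrogen. The chain therefore runs S3, O1, C5, C6, C8, and its two ends are the atoms that must join. At the saddle point, these reacting atoms form a ring of five atoms.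

One bond forms and one breaks. The new bond C8-S3 forms, and C5-O1 breaks. O1-S3 rises to a double bond, and so does C6-C5. C8-C6, triple in the reactant, is drawn double in the product. What is new in the product: S3 bears a doubly bonded O1 and C8, and it is drawn with a defined configuration. C6 stands between two double bonds, with C5 as a terminal methylene.

Gas phase, electronic energies, barriers from the reactant at its lowest located minimum; the geometries come from B3LYP-D3(BJ)/def2-SVP.

At B3LYP-D3(BJ)/def2-SVP this step's barrier is 21.5 kcal/mol, at B3LYP-D3(BJ)/def2-TZVP 17.0 kcal/mol: a move by -4.5 kcal/mol.

The 65 steps of its class computed alike show -5.2 kcal/mol in the median for that change, eight of ten between -6.0 kcal/mol and -4.3 kcal/mol: this step lies inside that span.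

In eight of ten or more of these steps the class's median, added to the barrier at B3LYP-D3(BJ)/def2-SVP, gave the barrier at B3LYP-D3(BJ)/def2-TZVP to within 0.9 kcal/mol: on a next step of the class computed alike allow for that much.

For this step too the sum came within the allowance: 16.3 kcal/mol, 0.7 kcal/mol from its barrier at B3LYP-D3(BJ)/def2-TZVP; without the median added the miss is 4.5 kcal/mol; this step is one of the 65 steps counted.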